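`CC(=O)/[CH:8]=[CH:5]\[O:2][CH2:7]/[CH:3]=[CH:4]/C`

The ring in which the bonds change has six atoms at the transition state, C8, C5, O2, C7, C3 and C4, and its shape is chair, with the acetyl carbonyl group s-trans to the reacting C8-C5 double bond. The reaction as drawn is `CC(=O)/[CH:8]=[CH:5]\[O:2][CH2:7]/[CH:3]=[CH:4]/C>>CC(=O)[C@@H:8]([C@@H:4](C)[CH:3]=[CH2:7])[CH:5]=[O:2]`.

What joins these atoms in the reactant? It is an open chain, and O2 links two carbon arms. On one arm, C5 is double-bonded to C8, and C8 carries the acetyl group. On the other arm, C7 is a methylene carbon bonded to C3, and C3 is double-bonded to C4, which carries the methyl group. As drawn, the acetyl group and O2 stand cis across the C8-C5 bond, while the methyl group and C7 stand trans across the C3-C4 bond.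

Which atoms meet? C8 and C4 are the two terminal atoms of this stretch of the chain, and each belongs to a double bond. C8-C4 forms, and this is the one new bond of the step. O2-C7 breaks in the same step, and this is the one bond lost.

What becomes of the four bonds in between? C5-O2 rises to a double bond. C5 is then the carbon of an aldehyde group. C7-C3 rises to a double bond. C7 is then the methylene end of a vinyl group. C8-C5 drops to a single bond. C3-C4 drops to a single bond.

What does the product look like as drawn? It is again an open chain. C8 carries the acetyl group, the aldehyde carbon C5, C4 and one hydrogen. C4 carries the methyl group, the vinyl group, C8 and one hydrogen. Both are stereocentres in `C=C[C@H](C)[C@@H](C=O)C(C)=O`, and the reactant has none.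

How high is the barrier on the way from this chain to that product?

No structure was relaxed in a solvent: each number there rests on single points at the gas-phase geometries and is set against the gas phase; energies are electronic, at B3LYP-D3(BJ)/def2-SVP, the barrier counted from the minimum at the reactant end of the path; 0.5 kcal/mol or less counts as about the same.

The calculation finds a barrier of 24.8 kcal/mol in the gas phase.

In acetonitrile the conductor-like model lowers the barrier by 0.2 kcal/mol and SMD raises it by 0.5 kcal/mol: both count as about the same as in the gas phase.

In toluene the conductor-like model lowers the barrier by 0.1 kcal/mol and SMD raises it by 0.8 kcal/mol: the first counts as about the same as in the gas phase.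

In the conductor-like model the barrier comes out about the same in acetonitrile and in toluene: 0.1 kcal/mol apart.

By charge is meant the IAO charge.

The labelled atoms are C8, C5, O2, C7, C3 and C4 as drawn, and the bonds changing at them are C8-C4, O2-C7, C5-O2, C7-C3, C8-C5 and C3-C4.

The labelled atoms bear 0.17 e more charge, whatever its sign, at the transition state than at the reactant end of the path.

In every 100 steps computed alike whose labelled atoms bear over 0.10 e more charge, signs aside, at the transition state, acetonitrile in the conductor-like model lowers the barrier in 64, raises it in 15 and leaves it about the same in 21: this step belongs to the 21 with about the same barrier; in SMD acetonitrile leaves this step's barrier about the same.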